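`c1cn[c:8]([CH3:7])[c:5](-[c:10]2[c:1]3[n:3]ncn3c(NCc3c4c(c(OC)cc3F)OCC4)n[cH:9]2)[cH:6]1`

The moving part is the bond C5-C10, which joins a pyridine ring to a six-membered ring fused with a five-membered ring.

`c1cn[c:8]([CH3:7])[c:5](-[c:10]2[c:1]3[n:3]ncn3c(NCc3c4c(c(OC)cc3F)OCC4)n[cH:9]2)[cH:6]1`

Both geometries and energies were obtained with OrbMol v2, a neural network potential. Next to the axis, C1 belongs to a fused ring, C9 bears a hydrogen, C8 bears a methyl group and C6 bears a hydrogen. What happens here is a rotation about the bond between two aromatic rings, through the flat form. Going through the plane brings C8 past C9 and C6 past C1. An amine linker on the six-membered ring carries a fluorinated bicyclic group, remote from C5-C10.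

The forecaster, working from the drawing alone, read the C1 side as open, for C1 bore no hydrogen and the five-membered ring tilted N3 away from the bond. In the flat form, the forecaster reasoned, H6 meeting N3 was a mild contact, perhaps faintly attractive, as a polarised ring hydrogen met a nitrogen lone pair. The real cost was taken to be the methyl on C8 squeezing past H9, much as in a biaryl with a single ortho methyl. Both rings were thought able to ease that cost by splaying their exocyclic angles and bending the methyl away, and H9, beside a ring nitrogen, was judged a little yielding. Conjugation regained in the flat form was counted as a further offset, which led to the call of a modest barrier. At the start the rings were pictured as well twisted yet short of perpendicular, with the methyl contact balanced against conjugation and the open side at N3 allowing that angle. The distant fluorinated ring and the amine linker were set aside as spectators.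

The calculation then followed the rotation from end to end. The potential was fitted to ωB97M-V in def2-TZVPD. The twist about C5-C10 is about 50° in the starting form, 0° at the top of the barrier and about 50° in the final form. For the twist at the start the guess was 55°, about 5° too wide. At the top of the barrier the torsion C8-C5-C10-C1 comes to 180°. C5-C10 is 1.48 Å in the starting form, 1.49 Å at the top of the barrier and 1.48 Å in the final form. At the top of the barrier the angle C6-C5-C10 comes to 118°; it is 119° in the starting form and 119° in the final form. Where C8 passes C9, the nearest approach is H7···H9 at 1.96 Å. Where C6 passes C1, H6···N3 closes to 2.05 Å at the top of the barrier.

Gas-phase electronic energy is meant, measured from the first minimum. The rotation requires a climb of 5.3 kcal/mol to the saddle point. The path started from one starting conformer. For the barrier the guess was 7.0 kcal/mol, 1.7 kcal/mol too high. The end minus the start comes to 0.3 kcal/mol, and the two count as level. Only this passage was computed, not the one that brings C8 past C1.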